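`C[Si](C)(C)/[CH:1]=[CH:7]/[CH2:9][SiH:3](C)C>>C[Si](C)(C)[C@H:1]([SiH:3](C)C)[CH:7]=[CH2:9]`

`CC(C)(C)/[CH:1]=[CH:7]/[CH2:9][SiH:3](C)C>>CC(C)(C)[C@H:1]([SiH:3](C)C)[CH:7]=[CH2:9]`

Read from left to right, both reactions drawn here are of one class: each is a 1,3-silyl shift of an allylsilane.

The single change between the two structures is the group on C1: the trimethylsilyl member carries a trimethylsilyl group there, and the tert-butyl member carries a tert-butyl group. Each reactant is an open-chain allylsilane with a double bond between C1 and C7. C1 bears one hydrogen and the changed group. C7 bears one hydrogen and is joined to C9, a methylene carbon. C9 is bonded to Si3, a silicon that carries two methyl groups and one hydrogen.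

Both reactions take the dimethylsilyl group from one end of this three-carbon chain to the other: Si3-C1 forms and Si3-C9 breaks. C7-C1 drops to a single bond, and C9-C7 rises to a double bond. The changed group therefore stands directly on a reacting atom, C1, the carbon that gains the bond to silicon.

Each product ends in a methylene group, C9, double-bonded to C7. C1 is now a stereocentre bearing hydrogen, C7, Si3 and the changed group. The product of the trimethylsilyl member has two silyl groups on C1; that of the tert-butyl member has one silyl group and the tert-butyl group.

No lower barrier is named where the two lie within 1.0 kcal/mol; both members' barriers are counted from the reactant at its lowest located minimum; one set of geometries, from B3LYP-D3(BJ)/def2-SVP, serves both kinds of energy, and the harmonic frequencies come from there too; every barrier below is computed at B3LYP-D3(BJ)/def2-SVP in the gas phase; zero-point-corrected means that the zero-point energy of the harmonic vibrations is added to the electronic energy.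

For the trimethylsilyl member the barrier in electronic energy is 48.4 kcal/mol, for the tert-butyl member it is 52.1 kcal/mol: the trimethylsilyl member has the lower barrier, by 3.7 kcal/mol.

In the zero-point-corrected energy the barrier is 47.5 kcal/mol for the trimethylsilyl member and 51.1 kcal/mol for the tert-butyl member, a gap of 3.6 kcal/mol with the trimethylsilyl member as the lower.

Between electronic energy and the zero-point-corrected energy the two barriers move by -0.9 kcal/mol (the trimethylsilyl member) and -1.0 kcal/mol (the tert-butyl member); taken as the tert-butyl member's barrier less the trimethylsilyl member's, the gap is +3.7 kcal/mol in electronic energy and +3.6 kcal/mol in the zero-point-corrected energy, a move of 0.1 kcal/mol.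

For the 245 pairs counted in this class, which 186 reactions make up, the sizes of the moves have these medians: 1.0 kcal/mol for a barrier, 0.1 kcal/mol for a gap; for eight of ten gaps the move is 0.2 kcal/mol or less; the order that is called in electronic energy, in 158 pairs, stands in the zero-point-corrected energy in 152, is turned round in none and is too close to call in 6; the count takes in this pair too.

If a further pair of this class is in question, the gap in electronic energy stands for the gap in the zero-point-corrected energy, give or take 0.2 kcal/mol in eight cases of ten; the barriers themselves move at least twice as far: 1.0 kcal/mol in the median against 0.1 kcal/mol; how true the harmonic treatment is lies outside these numbers.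

This pair's own move of the gap, 0.1 kcal/mol, lies within the 0.2 kcal/mol that covers eight cases of ten; and the order stands: the lower barrier is the trimethylsilyl member's in electronic energy and in the zero-point-corrected energy.

How often such an estimate holds was counted on some computed cases of the class; for further cases it may hold less often.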